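Faced with `C=C/[CH:5]=[N+:2](/C)[CH2-:7].COC[CH:4]=[CH2:6]>>C=C[C@H:5]1[N:2](C)[CH2:7][CH2:6][C@H:4]1COC`, the forecaster thought straight away of a nucleophilic dipole. The step drawn here, read from left to right, is a 1,3-dipolar cycloaddition of an azomethine ylide to an alkene. Partner A is `C=C/[CH:5]=[N+:2](\[CH2-:7])C`, which bears N2, C5 and C7, and partner B is `[CH2:6]=[CH:4]COC`, which bears C4 and C6. Two bonds form, C5-C4 and C7-C6, and C4-C6 and N2-C5 each drop to a single bond. The product is drawn with a five-membered ring that holds one nitrogen. C5 bears the vinyl group and C4 the methoxymethyl group, while C7 and C6 are unsubstituted.

How high should the barrier be? The forecaster reasoned that a methyl on nitrogen and the lack of any withdrawing group would leave partner A nucleophilic. It judged that the vinyl group on C5 would temper this reactivity somewhat. It assumed that the methoxymethyl group would neither activate partner B nor strongly withdraw from it. The forecaster concluded that the occupied orbital of partner A and the empty orbital of partner B would govern the barrier.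

Which new bond should be the shorter at the transition state? The forecaster reasoned that C7 and C6, both unsubstituted, would pair readily and give the shorter contact. It expected C5-C4, which joins two substituted carbons, to stay longer.

Where on the path should the transition state lie? The forecaster reasoned that a strongly exothermic step would have an early transition state.

The barrier comes next. The setting, unless another is named: electronic energy, ωB97M-V/def2-TZVP//B3LYP-D3(BJ)/def2-SVP, the gas phase, with a barrier measured from the separated molecules. Counted from the complex, the calculation has a barrier that comes to 6.2 kcal/mol above the complex of the two partners, in electronic energy at ωB97M-V/def2-TZVP//B3LYP-D3(BJ)/def2-SVP in the gas phase. Counted from the separated molecules, the step shows a barrier that comes to -0.3 kcal/mol above the separated molecules, in electronic energy at ωB97M-V/def2-TZVP//B3LYP-D3(BJ)/def2-SVP in the gas phase. The blind forecast of 11.0 kcal/mol for the barrier in electronic energy above the separated molecules at ωB97M-V/def2-TZVP//B3LYP-D3(BJ)/def2-SVP in the gas phase came out 11.3 kcal/mol too high. The separated molecules first bind to a complex that lies 6.5 kcal/mol below them; the saddle point lies above that complex and below the separated molecules: hence the minus sign.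

Where does the path end in energy? The step comes with a reaction energy that comes to -69.1 kcal/mol between the separate, relaxed molecules of the two sides, in electronic energy at ωB97M-V/def2-TZVP//B3LYP-D3(BJ)/def2-SVP in the gas phase.

What does the saddle point look like? The optimised structure has a single imaginary frequency of 319i cm-1, and the path runs in one stage. One new bond is C5-C4 measuring 2.71 Å at the transition state. The forecast of 2.40 Å for C5-C4 came out 0.31 Å too short. The other new bond is C7-C6 measuring 2.25 Å. The forecast of 2.15 Å for C7-C6 came out 0.10 Å too short, which counts as a hit. The path ends with C5-C4 measuring 1.55 Å at the product end of the path and C7-C6 measuring 1.54 Å.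

What does it cost to reach that shape? The partners need 7.1 kcal/mol of electronic energy to distort partner A into its transition-state shape at B3LYP-D3(BJ)/def2-SVP in the gas phase and 5.4 kcal/mol of electronic energy to distort partner B into its transition-state shape at B3LYP-D3(BJ)/def2-SVP in the gas phase. Set against these stands an electronic interaction energy of -16.8 kcal/mol between the two distorted partners at the transition state at B3LYP-D3(BJ)/def2-SVP in the gas phase.

How far have the bonds come at the saddle point? The charges are IAO charges and the bond orders are of Wiberg's kind, in the IAO basis, at B3LYP-D3(BJ)/def2-SVP. The structure carries C5-C4 with a bond order of 0.20 at the transition state beside C7-C6 with a bond order of 0.34. On average the two forming bonds stand at 26% of their change in bond order. The calculation also assigns a synchronicity of 0.75 at the transition state. The blind forecast that the transition state would be early holds: this is an early transition state.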